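The question is how the reaction `CN(N)[C:2](C[CH:4](O)[CH2:9][OH:1])=[O:5]>>CN(N)[C:2]1([OH:5])C[CH:4]1O.[O:1]=[CH2:9]` runs along its path: how high is its barrier, where does its transition state lie, and do its bonds change together or one after the other?

Two bonds have to form, C4-C2 and O5-H1, and two have to break, C4-C9 and O1-H1. Besides these, C9-O1 rises to a double bond and C2-O5 drops to a single bond.

The reactant `CN(N)[C:2](C[CH:4](O)[CH2:9][OH:1])=[O:5]` is an open chain. C2 carries the carbonyl oxygen O5 and a nitrogen that bears a methyl group and an amino group. A methylene group links C2 to C4. C4 carries a hydroxyl group and the carbon C9, and C9 carries the oxygen O1, which holds H1.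

Two products are drawn. In `CN(N)[C:2]1([OH:5])C[CH:4]1O` there is a ring of three carbon atoms: C2, C4 and the methylene carbon between them. O5 is now a hydroxyl oxygen on C2, and it holds the former H1. The second product, `[O:1]=[CH2:9]`, is made of C9 and O1 joined by their double bond. Taken as a whole, C9 leaves the chain with O1, H1 passes from O1 to O5, and C4 is bonded to C2 in place of C9. In the calculation the reacting atoms form a ring of six atoms at the transition state: C2, O5, H1, O1, C9 and C4, in that sequence round the ring.

The answer comes from following these atoms along the path. What follows is electronic energy at B3LYP-D3(BJ)/def2-SVP in the gas phase wherever nothing else is named, with each barrier counted from the minimum at the reactant end of the path. Bond orders are Wiberg bond orders in the IAO basis.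

For the four changing bonds on the climb, at 26% of the stretch of the path in which the bonds change the electronic energy at B3LYP-D3(BJ)/def2-SVP in the gas phase is 55.5 kcal/mol above the minimum at the reactant end of the path, with C4-C2 at 2.17 Å (bond order 0.09), O5-H1 at 1.43 Å (0.21), C4-C9 at 2.10 Å (0.75), O1-H1 at 1.02 Å (0.65).

Next in view is the top of the path, and the question of its place. The transition state lies at 52% of the stretch of the path in which the bonds change, and judged by how far the bond changes have come, the transition state is late.

How high does that saddle point stand? The calculation gives a barrier in electronic energy above the minimum at the reactant end of the path at B3LYP-D3(BJ)/def2-SVP in the gas phase that comes to 76.6 kcal/mol. Beside it stands a barrier in electronic energy above the minimum at the reactant end of the path at ωB97M-V/def2-TZVP//B3LYP-D3(BJ)/def2-SVP in the gas phase that comes to 80.5 kcal/mol.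

Now the bonds: does the path break up into separate events? The path runs in one stage. Where along the stretch does each of the four bonds reach its midpoint? C4-C2 is half changed at 50% of the stretch of the path in which the bonds change, O5-H1 is half changed at 34% of that stretch, and C4-C9 is half changed at 38% of that stretch. O1-H1 is half changed at 34% of that stretch.

Which has come further at the transition state, the transfer of H1 or the new bond between C4 and C2? At the transition state, C4-C2 is less advanced than O5-H1, and O1-H1 is further along than C4-C2 at the transition state. At the transition state, O1-H1 and O5-H1 are about equally far along.

Past the saddle point, the same four bonds are the ones to look at, above all the link between C4 and C9 and the link between O1 and H1. Then, at 76% of the stretch of the path in which the bonds change the electronic energy at B3LYP-D3(BJ)/def2-SVP in the gas phase is 70.5 kcal/mol above the minimum at the reactant end of the path, with C4-C2 at 1.59 Å (bond order 0.81), O5-H1 at 0.98 Å (0.78), C4-C9 at 2.60 Å (0.06), O1-H1 at 1.74 Å (0.08).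

The point at 76% of that stretch is not the path's end: its energy stands 14.0 kcal/mol above the minimum at the product end of the path. The reaction as drawn has a reaction energy of 56.5 kcal/mol in electronic energy between the minima at the two ends of the path at B3LYP-D3(BJ)/def2-SVP in the gas phase.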